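A: The forecaster saw the two drawn structures, the list of bonds that change, the level and the medium. It saw no number of the calculation. The reactant is `C/C(=[C-:7]\N)[N+:4](C)(C)[CH3:1]`, the product `C/C(N)=C(/C)N(C)C`.

B: What do the drawings alone say?

A: In the reactant C7 bears a formal negative charge and an amino group, and N4 bears a formal positive charge and three methyl groups. One of these methyl carbons is C1. C7 and N4 are both bonded to the same alkene carbon. C1-C7 forms and C1-N4 breaks. With that alkene carbon the reacting atoms make a ring of four.

B: How did the forecaster reason from that to a geometry?

A: The forecaster pictured C7 displacing N4 from the methyl carbon. It reasoned that the small ring would force the attack onto the side of the leaving nitrogen, so that both partial bonds should stay long. The forecaster expected the breaking bond to be stretched beyond its normal length. It thought the forming bond would be somewhat longer, since C7 would have to reach over the alkene carbon.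

B: And the position of the transition state?

A: The forecaster judged that both bonds would be about equally changed there, and it concluded that the transition state would be central.

B: And the barrier?

A: The forecaster argued that the product should be favoured, since the formal charges would vanish and a carbon-carbon bond would replace a weaker carbon-nitrogen bond. It expected that drive to bring the barrier down. It reasoned that the ring geometry and the flattening of the methyl group would keep the barrier up.

B: Now the saddle point as calculated.

A: The calculation gives lengths of 2.35 Å for C1-C7 and 2.04 Å for C1-N4 at the transition state. A word on definitions: bond orders are Wiberg bond orders in the IAO basis and charges are IAO charges, at B3LYP-D3(BJ)/def2-SVP on the data set's geometries. The calculation then gives a C1-C7 bond order of 0.46 at the transition state and a C1-N4 bond order of 0.44.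

B: How far has each bond changed?

A: On each bond's share: C1-C7 has made 40% of its change in bond order, and C1-N4 has made 54% of its change in bond order. On their mean: the two forming and breaking bonds have made 47% of their change in bond order on average.

B: Before any energy, the convention.

A: For the energies: what follows is electronic energy at B3LYP-D3/TZVP in the gas phase wherever nothing else is named, with each barrier counted from the reactant as the data set optimised it on its own. The RGD1 data set gives the energies, at B3LYP-D3/TZVP; ours, on the set's geometries, are the bond orders and charges, at B3LYP-D3(BJ)/def2-SVP; the set assigned the saddle point to this reaction with a trained classifier, and it reports no path followed from it at a DFT level.

B: How high is the climb?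

A: The calculation gives a 30.4 kcal/mol barrier in electronic energy at B3LYP-D3/TZVP in the gas phase (above the reactant as the data set optimised it on its own).

B: And between the two sides?

A: The calculation gives a -65.9 kcal/mol reaction energy in electronic energy at B3LYP-D3/TZVP in the gas phase (between the molecules of the two sides, each as the data set optimised it on its own). For the way back it gives a reverse barrier in electronic energy at B3LYP-D3/TZVP in the gas phase (above the product as the data set optimised it on its own) that comes to 96.3 kcal/mol.

B: Then the verdicts, item by item. The forming bond?

A: On C1-C7: the blind forecast of 2.15 Å for C1-C7 at the transition state is 0.20 Å shorter than the calculated value.

B: The breaking bond?

A: On C1-N4: the forecast of 2.05 Å for C1-N4 is 0.01 Å longer than the calculated value and counts as a hit.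

B: The position?

A: On the place of the saddle point: the blind forecast that the transition state would be central holds: the saddle point is central.

B: The barrier?

A: On the barrier: the blind forecast of 33.0 kcal/mol for the barrier in electronic energy at B3LYP-D3/TZVP in the gas phase (above the reactant as the data set optimised it on its own) lies 2.6 kcal/mol over the calculated value.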